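`CC(C)(C)CC[S@H+:6][SiH2-:3]`

Let us start with what stands on the board. S6 carries three things: a chain of two methylene groups that ends in a tert-butyl group, the hydrogen H6, and Si3. Besides S6 and the chain beyond it, we look at Si3, which carries two hydrogens of its own. S6 bears a formal plus charge and Si3 a formal minus charge. We write the step out: `CC(C)(C)CC[S@H+:6][SiH2-:3]>>CC(C)(C)CC[S:6][SiH3:3]`. On the right both formal charges are gone, and Si3 carries three hydrogens, the former H6 among them. The S6-H6 bond breaks and the Si3-H6 bond forms.

The step drawn here, read from left to right, is a shift of a hydrogen from sulfur to silicon in the Lewis adduct of a silylene with a single thiol molecule, the second half of the insertion into the S-H bond, computed in the gas phase.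

We have the saddle point and the minima on both sides optimised at B3LYP-D3(BJ)/def2-SVP, and we keep those geometries for everything else: each other level is a single point on them. What is open? How high is the barrier for carrying H6 across from S6 to Si3? And how far does that number differ from one level to the next? Before we write any energy down, one convention: unless something else is named, barriers are counted from the reactant at its lowest located minimum and given in electronic energy, in the gas phase, at B3LYP-D3(BJ)/def2-SVP.

We take the shifts ahead of the barriers, one functional after another, and in the opening case going from B3LYP-D3(BJ)/def2-SVP to M06-2X/6-311+G(d,p)//B3LYP-D3(BJ)/def2-SVP, in electronic energy in the gas phase, raises the barrier, counted from the reactant at its lowest located minimum, by 1.5 kcal/mol. With the second basis set of that functional, going from B3LYP-D3(BJ)/def2-SVP to M06-2X/def2-TZVP//B3LYP-D3(BJ)/def2-SVP, in electronic energy in the gas phase, raises the barrier, counted from the reactant at its lowest located minimum, by 2.4 kcal/mol. Turning to the next functional, going from B3LYP-D3(BJ)/def2-SVP to PBE0-D3(BJ)/def2-SVP//B3LYP-D3(BJ)/def2-SVP, in electronic energy in the gas phase, moves the barrier, counted from the reactant at its lowest located minimum, by 0.6 kcal/mol: the two values count as about the same. With its second basis set, going from B3LYP-D3(BJ)/def2-SVP to PBE0-D3(BJ)/def2-TZVP//B3LYP-D3(BJ)/def2-SVP, in electronic energy in the gas phase, moves the barrier, counted from the reactant at its lowest located minimum, by 0.6 kcal/mol: the two values count as about the same. For the last functional on the board, going from B3LYP-D3(BJ)/def2-SVP to ωB97X-D/def2-SVP//B3LYP-D3(BJ)/def2-SVP, in electronic energy in the gas phase, raises the barrier, counted from the reactant at its lowest located minimum, by 1.3 kcal/mol.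

Now the barriers themselves, in the same order, with the level of the geometries at the head of the row. What height do we write beside each name? On the geometries optimised at B3LYP-D3(BJ)/def2-SVP, the saddle point's and those of the minima on both sides, the barrier in electronic energy above the reactant at its lowest located minimum in the gas phase comes to 15.8 kcal/mol at B3LYP-D3(BJ)/def2-SVP, 17.3 kcal/mol at M06-2X/6-311+G(d,p), 18.2 kcal/mol at M06-2X/def2-TZVP, 15.2 kcal/mol at PBE0-D3(BJ)/def2-SVP, 16.4 kcal/mol at PBE0-D3(BJ)/def2-TZVP and 17.1 kcal/mol at ωB97X-D/def2-SVP.

What about the two ends of the step, product against reactant? We keep the same order of levels. The calculation arrives at a reaction energy that comes to -42.4 kcal/mol between the reactant and the product, each at its lowest located minimum, in electronic energy at B3LYP-D3(BJ)/def2-SVP in the gas phase. Next to it we write a reaction energy that comes to -44.4 kcal/mol between the reactant and the product, each at its lowest located minimum, in electronic energy at M06-2X/6-311+G(d,p)//B3LYP-D3(BJ)/def2-SVP in the gas phase. After that entry comes a reaction energy that comes to -44.7 kcal/mol between the reactant and the product, each at its lowest located minimum, in electronic energy at M06-2X/def2-TZVP//B3LYP-D3(BJ)/def2-SVP in the gas phase. Then we have a reaction energy that comes to -43.2 kcal/mol between the reactant and the product, each at its lowest located minimum, in electronic energy at PBE0-D3(BJ)/def2-SVP//B3LYP-D3(BJ)/def2-SVP in the gas phase. The fifth entry is a reaction energy that comes to -43.3 kcal/mol between the reactant and the product, each at its lowest located minimum, in electronic energy at PBE0-D3(BJ)/def2-TZVP//B3LYP-D3(BJ)/def2-SVP in the gas phase. Closing the row, we write a reaction energy that comes to -45.2 kcal/mol between the reactant and the product, each at its lowest located minimum, in electronic energy at ωB97X-D/def2-SVP//B3LYP-D3(BJ)/def2-SVP in the gas phase.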